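In the diene `[CH2:5]=[CH:2]/[CH:3]=[CH:7]/Cl` a chlorine atom sits on the terminal carbon C7, while the other terminus, C5, is an unsubstituted methylene end. In the partner `C=CC(=O)[CH:1]=[CH2:6]` the reacting alkene C1-C6 carries the ketone carbon on C1, and a second vinyl group stands on the far side of the carbonyl group. The bonds C5-C1 and C7-C6 form, and the product `C=CC(=O)[C@H]1CC=C[C@H](Cl)C1` holds a ring of six atoms as drawn. The path treated is the exo one, with the carbonyl group s-cis to the reacting alkene.

The forecaster reasoned that the ketone on C1 pulls electron density from the alkene and should bring the barrier below that of an unsubstituted pair. The forecaster judged the chlorine to be a mild deactivator of the diene. It reasoned that joining the chlorine-bearing C7 to the unsubstituted C6 is the less matched pairing of the termini, so the barrier should stand somewhat above the best arrangement. The exo shape was expected to add a further small amount. For the reaction energy the forecaster reasoned that two pi bonds become two sigma bonds, and that the lost conjugation of the diene and of one vinyl group should trim the gain.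

A convention comes before any energy: barriers are counted from the separated molecules; unless something else is named they are given in electronic energy, in the gas phase, at ωB97M-V/def2-TZVP//B3LYP-D3(BJ)/def2-SVP. In that convention the saddle point has a barrier in electronic energy above the separated molecules at ωB97M-V/def2-TZVP//B3LYP-D3(BJ)/def2-SVP in the gas phase that comes to 15.8 kcal/mol. The blind forecast of 19.0 kcal/mol for the barrier in electronic energy above the separated molecules at ωB97M-V/def2-TZVP//B3LYP-D3(BJ)/def2-SVP in the gas phase came out 3.2 kcal/mol too high. On the energy of the whole step, the blind forecast of -38.0 kcal/mol for the reaction energy in electronic energy between the separate, relaxed molecules of the two sides at ωB97M-V/def2-TZVP//B3LYP-D3(BJ)/def2-SVP in the gas phase came out 11.4 kcal/mol too high.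

The kind of energy is varied next. With zero-point energy the calculation gives a barrier in electronic energy with zero-point energy above the separated molecules at ωB97M-V/def2-TZVP//B3LYP-D3(BJ)/def2-SVP in the gas phase that comes to 17.8 kcal/mol, and the enthalpy version is a barrier in enthalpy above the separated molecules at ωB97M-V/def2-TZVP//B3LYP-D3(BJ)/def2-SVP in the gas phase that comes to 16.8 kcal/mol. The harmonic free energy yields a barrier in free energy (harmonic, 1 atm) above the separated molecules at ωB97M-V/def2-TZVP//B3LYP-D3(BJ)/def2-SVP in the gas phase that comes to 30.6 kcal/mol. Treating the low modes after Grimme leads to a barrier in free energy (low modes after Grimme, 1 atm) above the separated molecules at ωB97M-V/def2-TZVP//B3LYP-D3(BJ)/def2-SVP in the gas phase that comes to 31.2 kcal/mol. The standard state of a free energy fixes the concentration or pressure at which every species is counted, and for dissolved species the usual choice is unit molarity in place of unit pressure. With that choice the same saddle point has a barrier in free energy (low modes after Grimme, 1 M) above the separated molecules at ωB97M-V/def2-TZVP//B3LYP-D3(BJ)/def2-SVP in the gas phase that comes to 29.3 kcal/mol.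

The starting point of the count is the remaining choice. Taken from the complex, the step has a barrier in electronic energy above the complex of the two partners at ωB97M-V/def2-TZVP//B3LYP-D3(BJ)/def2-SVP in the gas phase that comes to 18.2 kcal/mol. At the level of the geometry, counted from the complex of the two partners the barrier in electronic energy at B3LYP-D3(BJ)/def2-SVP in the gas phase is 4.5 kcal/mol higher than counted from the separated molecules. The depth of the complex is no sharp number here: in a double-zeta basis close partners borrow each other's basis functions, and that lowers both the complex and the transition state by a few kcal/mol against the separated molecules.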